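What happens to the pyrone and the vinyl group in `O=c1o[cH:4][cH:7][cH:6][cH:1]1.N#Cc1cccc([CH:8]=[CH2:5])c1>>N#Cc1cccc([C@H:8]2[C@H:4]3OC(=O)[C@H:1]([CH:6]=[CH:7]3)[CH2:5]2)c1`, and how high is the barrier?

The first thought on seeing the pyrone ring would be that it makes a poor diene, one that would have to give up delocalization to react. The forecaster also thought that the lactone would temper its diene character. Let us put names to what you see before we go on.

The step drawn here, read from left to right, is a Diels-Alder reaction of a 2-pyrone with an alkene. Partner A is `O=c1[cH:1][cH:6][cH:7][cH:4]o1`, which bears C1, C4, C6 and C7, and partner B is `[CH2:5]=[CH:8]c1cccc(C#N)c1`, which bears C5 and C8.

Now read the drawing with me, atom by atom. C1 sits next to the carbonyl carbon and C4 next to the ring oxygen. C5 is the methylene end of the vinyl group, and C8 carries the benzene ring with the cyano group. Two bonds form, C1-C5 and C4-C8, and the ester group ends up as a bridge between C1 and C4. In the new ring C6-C7 rises to a double bond, while C1-C6 and C7-C4 drop to single bonds. C5-C8 drops to a single bond as well.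

The forecaster reasoned that a meta cyano group would not conjugate directly with the alkene. It concluded that neither partner would be strongly activated. From these two thoughts the forecaster inferred its figure for the barrier. The forecaster argued that C1-C5 should form ahead, because C5 was the unsubstituted end of the vinyl group and the ester would enhance the coefficient at C1. It expected C4-C8 to lag, with the aryl group on C8 delaying that bond. The forecaster concluded that the transition state would be central overall.

Now we can turn to the calculation, and a word on the ground rules comes first: the level is PBE0-D3(BJ)/def2-TZVP//B3LYP-D3(BJ)/def2-SVP in the gas phase and the energies are given in electronic energy, unless something else is named; a barrier is counted from the complex of the two partners. Start with the frontier orbitals of the two partners, where the gap from the HOMO of partner A to the LUMO of partner B at B3LYP-D3(BJ)/def2-SVP, 4.8 eV, and the gap from the HOMO of partner B to the LUMO of partner A at B3LYP-D3(BJ)/def2-SVP, 5.0 eV, are about the same. Following the path from one end to the other, along the path the bonds change in one stage, and the saddle point between the two ends carries a single imaginary frequency of 493i cm-1. Each partner must be distorted to reach that saddle point, and the 22.7 kcal/mol of electronic energy to distort partner A, the 11.9 kcal/mol of electronic energy to distort partner B and the electronic interaction energy of -19.9 kcal/mol between them add up to the barrier of 14.7 kcal/mol in electronic energy above the separated molecules at B3LYP-D3(BJ)/def2-SVP in the gas phase. The same saddle point also gives a barrier in electronic energy above the complex of the two partners at B3LYP-D3(BJ)/def2-SVP in the gas phase that comes to 23.1 kcal/mol. Keep basis-set superposition in mind: with a double-zeta basis, partners that sit close use each other's basis functions, so the complex and the saddle point both come out a few kcal/mol too low relative to the separated molecules.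

Now for the height that your question asked about. The calculation gives a barrier in electronic energy above the complex of the two partners at PBE0-D3(BJ)/def2-TZVP//B3LYP-D3(BJ)/def2-SVP in the gas phase that comes to 20.8 kcal/mol. The blind forecast of 28.0 kcal/mol for the barrier in electronic energy above the complex of the two partners at PBE0-D3(BJ)/def2-TZVP//B3LYP-D3(BJ)/def2-SVP in the gas phase came out 7.2 kcal/mol too high. Beyond the saddle point, the path ends with a -22.8 kcal/mol reaction energy in electronic energy between the minima at the two ends of the path at PBE0-D3(BJ)/def2-TZVP//B3LYP-D3(BJ)/def2-SVP in the gas phase.

Next, look at the geometry of the two new bonds. The optimised saddle point has C1-C5 measuring 2.13 Å at the transition state, against C1-C5 measuring 1.56 Å at the product end of the path. The blind forecast of 2.15 Å for C1-C5 at the transition state came out 0.02 Å too long, which counts as a hit. The second new bond shows C4-C8 measuring 2.25 Å, against C4-C8 measuring 1.56 Å at the product end of the path. The blind forecast of 2.55 Å for C4-C8 at the transition state came out 0.30 Å too long.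

To say how far each bond has come we need bond orders, and charges are IAO charges and bond orders are Wiberg bond orders in the IAO basis, at B3LYP-D3(BJ)/def2-SVP. The saddle point has C1-C5 with a bond order of 0.44 at the transition state and C4-C8 with a bond order of 0.36. Inside the ring of partner A we find C6-C7 with a bond order of 1.50, C1-C6 with a bond order of 1.32 and C7-C4 with a bond order of 1.35. On partner B the old vinyl bond stands as C5-C8 with a bond order of 1.41. The motion across the saddle point tells its part too: C1-C5 makes up 49% of the stretching of the two forming bonds in the imaginary mode, and C4-C8 makes up 51% of the stretching of the two forming bonds in the imaginary mode. Measured along the way to the product, C1-C5 has covered 45% of the way to its product bond order at the transition state, and C4-C8 has covered 38% of the way to its product bond order. Across the pair, the two forming bonds have made 41% of their change in bond order on average. Now the look of the saddle point as a whole: the blind forecast that the transition state would be central holds: the transition state is central.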